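What sits on the reacting atoms in `C/[N:4]=[CH:3]/[CH:6]=[CH:2]\[O:7][C:5](=O)c1ccc(Cl)cc1>>C[N:4](/[CH:3]=[CH:6]\[CH:2]=[O:7])[C:5](=O)c1ccc(Cl)cc1`? On the left, C5 carries a carbonyl oxygen and a chlorophenyl ring, and it is bonded to O7. O7 stands on C2, C2 is double-bonded to C6, C6 is joined to C3, and C3 is double-bonded to N4, which bears a methyl group. On the right, C5 sits on N4, and O7 is the oxygen of an aldehyde at C2.

Which bonds must change? N4-C5 forms and O7-C5 breaks. In the chain, C2-O7 rises to a double bond and C3-C6 rises to a double bond. N4-C3 drops to a single bond, and C6-C2 drops to a single bond.

The step drawn here, read from left to right, is a 1,5-shift of an acyl group from oxygen to nitrogen.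

How hard should this be? The forecaster reasoned that the imine nitrogen should be only moderately nucleophilic. It argued that the chlorophenyl group and an enolate-like leaving oxygen should make the ester carbon slightly more reactive. It expected the conjugated chain to lose some delocalization in a bent ring geometry.

Which way should the energy run? The forecaster expected the step to run downhill. It reasoned that an amide carbon-nitrogen bond should be a favourable replacement for an ester carbon-oxygen bond. It expected a strong aldehyde carbonyl to appear in exchange for the carbon-nitrogen double bond. It thought that the product should keep conjugation across the chain.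

Barriers are counted from the reactant at its lowest located minimum; unless something else is named they are given in electronic energy, in the gas phase, at ωB97M-V/def2-TZVP//B3LYP-D3(BJ)/def2-SVP.

How high is the saddle point? The calculation finds a 14.3 kcal/mol barrier in electronic energy above the reactant at its lowest located minimum at ωB97M-V/def2-TZVP//B3LYP-D3(BJ)/def2-SVP in the gas phase. The blind forecast of 28.0 kcal/mol for the barrier in electronic energy above the reactant at its lowest located minimum at ωB97M-V/def2-TZVP//B3LYP-D3(BJ)/def2-SVP in the gas phase was 13.7 kcal/mol too high.

How far does the answer depend on the method, with the structures held fixed? Keeping the structures of the saddle point and of the minima on both sides as B3LYP-D3(BJ)/def2-SVP gave them, the barrier in electronic energy above the reactant at its lowest located minimum in the gas phase is 12.8 kcal/mol at B3LYP-D3(BJ)/def2-SVP, 15.0 kcal/mol at M06-2X/6-31G(d), 15.2 kcal/mol at ωB97X-D/def2-TZVP and 14.3 kcal/mol at ωB97M-V/def2-TZVP. Two of these methods can be set directly against the one that made the geometries. In electronic energy in the gas phase, the change from B3LYP-D3(BJ)/def2-SVP to M06-2X/6-31G(d)//B3LYP-D3(BJ)/def2-SVP raises the barrier, counted from the reactant at its lowest located minimum, by 2.2 kcal/mol. In electronic energy in the gas phase, the change from B3LYP-D3(BJ)/def2-SVP to ωB97X-D/def2-TZVP//B3LYP-D3(BJ)/def2-SVP raises the barrier, counted from the reactant at its lowest located minimum, by 2.4 kcal/mol.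

Where does the step lead? The step carries a reaction energy in electronic energy between the minima at the two ends of the path at ωB97M-V/def2-TZVP//B3LYP-D3(BJ)/def2-SVP in the gas phase that comes to -3.9 kcal/mol. It also carries a reaction energy in electronic energy between the minima at the two ends of the path at B3LYP-D3(BJ)/def2-SVP in the gas phase that comes to -5.4 kcal/mol. Its balance shows a reaction energy in electronic energy between the separate, relaxed molecules of the two sides at ωB97M-V/def2-TZVP//B3LYP-D3(BJ)/def2-SVP in the gas phase that comes to -3.3 kcal/mol. The blind forecast of -12.0 kcal/mol for the reaction energy in electronic energy between the separate, relaxed molecules of the two sides at ωB97M-V/def2-TZVP//B3LYP-D3(BJ)/def2-SVP in the gas phase was 8.7 kcal/mol too low.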